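As drawn in `C[C@H]1[C@@H](Br)[C@@H:8]2[C:4](=O)[O:3][C@H:7]1[CH:6]=[CH:9]2>>O=[C:4]=[O:3].C[C@H]1[C@@H](Br)[CH:8]=[CH:9][CH:6]=[CH:7]1`, the reacting carbons C8 and C7 each bear one hydrogen. C8 is bonded to a carbon that bears the bromine atom, and C7 is bonded to a carbon that bears the methyl group; these two substituted carbons are bonded to each other. C8 also holds the carbonyl carbon C4, and C7 holds the oxygen O3. C4 and O3 are bonded to each other, forming an ester group that links C8 to C7. A further link between C8 and C7 runs through C9 and C6: C9 is bonded to C8, C6 is bonded to C7, and C9 and C6 share a carbon-carbon double bond. In the one step drawn, C8-C4 breaks and C7-O3 breaks. C4 departs with O3 and the carbonyl oxygen as carbon dioxide, and O3-C4 rises to a double bond, giving C4 two double-bonded oxygens. The other product is a ring of six carbon atoms with two carbon-carbon double bonds. In that ring, C8-C9 rises to a double bond, C6-C7 rises to a double bond, and C9-C6 drops to a single bond.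

A card (the numbers of one class's reactions, counted together) of this reaction's class rests on 42 reactions that we have computed ourselves; each is, as drawn, a retro-Diels-Alder loss of carbon dioxide from the bicyclic adduct of a 2-pyrone and an alkene; these reactions all start from the adduct of a 2-pyrone and a 1,2-disubstituted alkene. The setting: electronic energy, ωB97M-V/def2-TZVP//B3LYP-D3(BJ)/def2-SVP, the gas phase; a barrier is measured from the minimum at the reactant end of the path. The card's barriers: median 38.3 kcal/mol; eight in ten from 35.5 kcal/mol to 39.2 kcal/mol. The card checks itself: one member is left out and estimated by the median of the rest, and so each in turn; the mean miss is 1.2 kcal/mol, and for 76% of the members the estimate comes within two kcal/mol. For this reaction, left out of the count, the card says 38.3 kcal/mol. The calculation on this reaction itself puts the barrier at 38.6 kcal/mol. Against the card's middle eight tenths this barrier lies inside the span. The estimate is 0.3 kcal/mol too low; this miss is smaller than the card's mean error, 1.2 kcal/mol. At the saddle point, C8-C4 spans 1.77 Å to 1.89 Å over the card's middle eight tenths, is estimated at 1.79 Å and calculated at 1.79 Å; C7-O3 spans 2.08 Å to 2.22 Å over the card's middle eight tenths, is estimated at 2.18 Å and calculated at 2.19 Å.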